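`C/[N:1]=[C:5](\[O:3]C(F)(F)F)[C:6](C)=[C:4]=[O:8]`

As drawn, C5 of the reactant `C/[N:1]=[C:5](\[O:3]C(F)(F)F)[C:6](C)=[C:4]=[O:8]` has three neighbours: N1, which carries a methyl group and is joined to C5 by a double bond; O3, which carries the trifluoromethyl group; and C6. C6 bears a methyl group of its own and is joined by a double bond to C4, and C4 in turn is joined by a double bond to O8. In the product `C[N:1]=[C:5]=[C:6](C)[C:4](=[O:8])[O:3]C(F)(F)F`, the oxygen with its trifluoromethyl group stands on C4, and C5 has double bonds to both N1 and C6. Hence O3-C4 forms and O3-C5 breaks. C5-C6 rises to a double bond, and C6-C4 drops to a single bond.

As drawn, from left to right, this step is a 1,3-shift that turns an imidoylketene into an oxoketenimine.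

How high is the saddle point between these two structures? What becomes of that figure as the kind of energy changes, and from which point is it counted?

Barriers are counted from the reactant at its lowest located minimum; unless something else is named they are given in electronic energy, in the gas phase, at ωB97M-V/def2-TZVP//B3LYP-D3(BJ)/def2-SVP. For this step the calculation arrives at a barrier in electronic energy above the reactant at its lowest located minimum at ωB97M-V/def2-TZVP//B3LYP-D3(BJ)/def2-SVP in the gas phase that comes to 19.6 kcal/mol.

That figure is the start of the series. Zero-point energy is the vibrational energy that a molecule retains even at absolute zero. With this term included, the step has a barrier in electronic energy with zero-point energy above the reactant at its lowest located minimum at ωB97M-V/def2-TZVP//B3LYP-D3(BJ)/def2-SVP in the gas phase that comes to 17.9 kcal/mol. The next kind of energy is enthalpy, and here the calculation places a barrier in enthalpy above the reactant at its lowest located minimum at ωB97M-V/def2-TZVP//B3LYP-D3(BJ)/def2-SVP in the gas phase that comes to 18.3 kcal/mol.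

Free energy comes next, beginning with the harmonic treatment of the vibrations, which yields a barrier in free energy (harmonic, 1 atm) above the reactant at its lowest located minimum at ωB97M-V/def2-TZVP//B3LYP-D3(BJ)/def2-SVP in the gas phase that comes to 17.0 kcal/mol. Stated as a shift at the level of the geometry, going from electronic energy to free energy (harmonic, 1 atm) at B3LYP-D3(BJ)/def2-SVP in the gas phase lowers the barrier, counted from the reactant at its lowest located minimum, by 2.7 kcal/mol. The treatment of the low modes is the following choice, and with it the step shows a barrier in free energy (low modes after Grimme, 1 atm) above the reactant at its lowest located minimum at ωB97M-V/def2-TZVP//B3LYP-D3(BJ)/def2-SVP in the gas phase that comes to 17.4 kcal/mol.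

The standard state remains. With the harmonic treatment, changing it leads to a barrier in free energy (harmonic, 1 M) above the reactant at its lowest located minimum at ωB97M-V/def2-TZVP//B3LYP-D3(BJ)/def2-SVP in the gas phase that comes to 17.0 kcal/mol. With the low modes treated as before, the corresponding figure is a barrier in free energy (low modes after Grimme, 1 M) above the reactant at its lowest located minimum at ωB97M-V/def2-TZVP//B3LYP-D3(BJ)/def2-SVP in the gas phase that comes to 17.4 kcal/mol.

The count has a starting point as well. Following the path from the saddle point toward the reactant leads to a minimum, and there the calculation has a barrier in electronic energy above the minimum at the reactant end of the path at ωB97M-V/def2-TZVP//B3LYP-D3(BJ)/def2-SVP in the gas phase that comes to 19.6 kcal/mol.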